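`[RhH2+:6]<-1<-2(<-[P:3](CC[P:1]1(C)C)(C)C)(<-[CH:2]([C@@]1([C@@H](C)[C@]3([C@@](C(=[O:8])C1)([C@@H](CC3)C)C(OC)=O)C)O)=[CH2:4]2)<-[OH:7]C`

We begin at the metal: around Rh6 sit the hydrides, among them H6, the phosphorus atoms P1 and P3, the oxygen bearing H7, and the alkene carbons C2 and C4. We put the step on the board: `[RhH2+:6]<-1<-2(<-[P:3](CC[P:1]1(C)C)(C)C)(<-[CH:2]([C@@]1([C@@H](C)[C@]3([C@@](C(=[O:8])C1)([C@@H](CC3)C)C(OC)=O)C)O)=[CH2:4]2)<-[OH:7]C>>[RhH+:6]<-1(<-[OH:7]C)([C@H:2]([CH3:4])[C@@]2([C@@H](C)[C@]3(C)CC[C@H]([C@@]3(C(=[O:8])C2)C(=O)OC)C)O)<-[P:3](CC[P:1]1(C)C)(C)C`. Arrows mark atoms through which ligands lend electrons to the metal, and arrows from neighbouring carbons stand for one side-on hold. A neural network potential named OrbMol v2 gave structures and energies. The ligands on Rh6 at the start include bis(dimethylphosphino)ethane and methanol, while C2 carries a tertiary carbinol carbon of a polycyclic framework that also holds the ketone with O8 and a methyl ester. The complex is a singly charged cation, treated without a counterion. The step is a hydride shift from a cationic rhodium dihydride to the end carbon of a bound alkene. The alkene starts lined up with the bond from Rh6 to H6, so no turn is in the barrier.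

The blind forecast saw a note on the starting form, the drawing and the kind of step, and no number. It reasoned that a cationic rhodium holding hydrides and a strongly donating chelate carried polarised, reactive metal-hydrogen bonds, and that the waiting alkene needed little reorganisation. It sent the hydride to the terminal carbon C4, left C2 on rhodium as a secondary alkyl, and took such a shift to be easy. Its main worry was the tertiary carbinol carbon beside C2, which it saw pressing the framework towards the phosphine methyl groups, and it added only a moderate penalty for that. It counted the trade of a side-on alkene bond and a metal-hydrogen bond for a carbon-hydrogen bond and a metal-carbon bond as favourable, though the open metal site and the crowded alkyl held the gain to a moderate size, with an agostic contact or a nearby oxygen perhaps filling the gap. A low barrier on a downhill step pointed it to an early saddle point, with H6 still firmly on rhodium as it began to bond with C4.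

Now we turn to the calculation. OrbMol v2 approximates ωB97M-V/def2-TZVPD, and a small network trained at that level on like steps corrected the electronic energies. The electronic energies include no zero-point energy, and a hydrogen moves in this step. Gas-phase electronic energy is meant, measured from the starting minimum. On the board we now write a 4.4 kcal/mol barrier. The barrier rests on a single starting conformer. The forecast of 7.0 kcal/mol for the barrier was 2.6 kcal/mol too high. The second minimum sits 1.8 kcal/mol below the first. The forecast of -7.0 kcal/mol for end minus start was 5.2 kcal/mol too low. We also note 6.2 kcal/mol for the reverse step.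

Let us follow the atoms. C4-H6 forms while Rh6-H6 and Rh6-C4 turn into an agostic contact. We take the migrating hydrogen first. Rh6-H6 passes from 1.57 Å through 1.62 Å at the top of the barrier to 1.89 Å. The forecast of 1.66 Å for Rh6-H6 at the saddle point was 0.04 Å too long. Next come the carbons on the metal. In the starting form Rh6-C4 is 2.25 Å, at the top of the barrier 2.23 Å, in the final form 2.34 Å. At the top of the barrier Rh6-C2 is 2.16 Å, in the final form 2.08 Å. At the top of the barrier C2-C4 is 1.43 Å; it is 1.38 Å in the starting form and 1.50 Å in the final form. We look at the new bond. In the final form C4-H6 comes to 1.17 Å. The saddle-point length of C4-H6 is left out, as the method fixes it less well. At the end H6 and C4 are held by Rh6 in an agostic contact that is not drawn. Then we check the phosphorus atoms. In the starting form Rh6-P3 is 2.38 Å, at the top of the barrier 2.32 Å, in the final form 2.22 Å. Rh6-P1 is 2.25 Å in the starting form, 2.30 Å at the top of the barrier and 2.35 Å in the final form. Out on the framework, we watch the methanol hydrogen and the ketone oxygen. At the top of the barrier the distance H7···O8 is 1.7 Å; it is 1.8 Å in the starting form and 1.7 Å in the final form. Forms with the ligands rearranged were not computed.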